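How far can someone get on this step with nothing but the drawn structures, and how does that compare with the calculation?

The place to begin is with what the forecaster had in hand. It saw the structures, the bonds that change, the level, the medium and what was asked; it saw no number of the calculation. So let us look at what it looked at. The step as drawn is `CC(=O)[C:3]#[N+:7][N-:4]C.FC[C:6]#[CH:2]>>CC(=O)[c:3]1[n:7][n:4](C)[c:6](CF)[cH:2]1`. The step drawn here, read from left to right, is a 1,3-dipolar cycloaddition of a nitrile imine to an alkyne. Partner A is `C[N-:4][N+:7]#[C:3]C(C)=O`, which bears C3, N4 and N7, and partner B is `[CH:2]#[C:6]CF`, which bears C2 and C6.

Read the labels slowly. In partner A the acetyl group stands on C3, the methyl group stands on N4, and N7 lies between those two atoms. In partner B, C2 is the terminal alkyne carbon with its hydrogen, and C6 carries the fluoromethyl group. C3-C2 and N4-C6 are the two bonds that form, and they close a five-membered ring of C3, N7, N4, C6 and C2.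

The forecaster reasoned that the terminal carbon C2 would have the larger orbital coefficient. It expected C3-C2 to be the shorter of the two forming bonds at the transition state, and N4-C6 to be the longer one. The forecaster thought the acetyl group would narrow the frontier gap somewhat, and that the fluoromethyl group would add little activation. The forecaster guessed a barrier from these two points. The forecaster judged that closing the ring should release a great deal of energy, so the transition state should come early. It expected both forming bonds to be still long there compared with their final lengths.

Now to the calculation, one item after the other. It locates a saddle point with a single imaginary frequency of 290i cm-1, and the path has a single stage.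

Take the new bond at the terminal carbon. The optimised structure has C3-C2 measuring 2.22 Å at the transition state. The forecast of 2.22 Å for C3-C2 is exactly the calculated value and counts as a hit. Now the new bond at the carbon that bears the fluoromethyl group. Here the same structure has N4-C6 measuring 2.71 Å. The forecast of 2.55 Å for N4-C6 is 0.16 Å shorter than the calculated value. For scale, the product has C3-C2 measuring 1.42 Å at the product end of the path and N4-C6 measuring 1.37 Å. Next, the motion across the saddle point. C3-C2 makes up 89% of the stretching of the two forming bonds in the imaginary mode, and N4-C6 makes up 11% of the stretching of the two forming bonds in the imaginary mode.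

How far have the bonds come at this point? Charges are IAO charges and bond orders are Wiberg bond orders in the IAO basis, at B3LYP-D3(BJ)/def2-SVP. The bond order of C3-C2 at the transition state, 0.21, is larger than that of N4-C6, 0.09. Inside the partners, partner A has N7-N4 with a bond order of 1.53 at the transition state and C3-N7 with a bond order of 1.97, and partner B has C2-C6 with a bond order of 2.68. And the charge between the two partners? Partner B has given up 0.03 e of charge at the transition state, and partner A has taken up 0.03 e of charge at the transition state. Now scale the forming bonds to the whole journey of each. C3-C2 has made 16% of its change in bond order at the transition state, and N4-C6 has made 7% of its change in bond order. The two forming bonds have made 12% of their change in bond order on average. Along the path N4-C6 lags behind C3-C2. The blind forecast that the transition state would be early holds: the transition state is early.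

That leaves the orbitals and the energies. Start with the frontier orbitals of the separate partners. Partner A has the HOMO of partner A at -6.5 eV at B3LYP-D3(BJ)/def2-SVP and the LUMO of partner A at -1.6 eV at B3LYP-D3(BJ)/def2-SVP. Partner B has the HOMO of partner B at -7.8 eV at B3LYP-D3(BJ)/def2-SVP and the LUMO of partner B at 0.1 eV at B3LYP-D3(BJ)/def2-SVP. The gap from the HOMO of partner B to the LUMO of partner A at B3LYP-D3(BJ)/def2-SVP, 6.2 eV, is smaller than the gap from the HOMO of partner A to the LUMO of partner B at B3LYP-D3(BJ)/def2-SVP, 6.6 eV.

Before any energy in kilocalories, one convention: energies are given in electronic energy at M06-2X/def2-TZVP//B3LYP-D3(BJ)/def2-SVP in the gas phase and a barrier is counted from the complex of the two partners, unless something else is named. What does the saddle point cost each partner? The electronic distortion energy of partner B at B3LYP-D3(BJ)/def2-SVP in the gas phase, 1.6 kcal/mol, is smaller than that of partner A, 11.9 kcal/mol. Next comes an electronic interaction energy of -14.4 kcal/mol between the two distorted partners at the transition state at B3LYP-D3(BJ)/def2-SVP in the gas phase. Over the whole step the calculation gives a -107.2 kcal/mol reaction energy between the minima at the two ends of the path, in electronic energy at M06-2X/def2-TZVP//B3LYP-D3(BJ)/def2-SVP in the gas phase.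

And the barrier itself? Level after level on the same structures (the saddle point and the minima on both sides, from B3LYP-D3(BJ)/def2-SVP), the barrier in electronic energy above the complex of the two partners in the gas phase reads 6.8 kcal/mol at B3LYP-D3(BJ)/def2-SVP, 5.5 kcal/mol at B3LYP-D3(BJ)/6-31G(d), 6.7 kcal/mol at PBE0-D3(BJ)/def2-TZVP, 9.4 kcal/mol at ωB97X-D/def2-SVP and 10.3 kcal/mol at M06-2X/def2-TZVP. The blind forecast of 12.0 kcal/mol for the barrier in electronic energy above the complex of the two partners at M06-2X/def2-TZVP//B3LYP-D3(BJ)/def2-SVP in the gas phase lies 1.7 kcal/mol over the calculated value and counts as a hit.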